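In `c1n[cH:5][n:9][n:6]1[CH3:7]>>c1n[cH:5][nH:9][n+:6]1[CH2-:7]`, the bond N9-H7 has to be made and the bond C7-H7 has to be broken. A class here gathers steps in which the same bonds change; in this step a hydrogen-nitrogen bond forms and a carbon-hydrogen bond breaks; its fellow members are steps that start from one molecule, from two public data sets, recomputed here. The sorting looks at the changing bonds and at which of them share an atom, at nothing beyond in the molecule; the members hold up to 9 non-hydrogen atoms. The reactant is a methyl triazole: a neutral five-membered ring of two carbon and three nitrogen atoms, with the methyl group on a ring nitrogen. Read round the ring, N6 is bonded to N9, N9 to C5, C5 to an unlabelled nitrogen, that nitrogen to an unlabelled carbon, and that carbon back to N6. The methyl carbon is C7, attached to N6, and H7 is one of its three hydrogen atoms. N9 has the two ring neighbours N6 and C5 and carries neither a hydrogen atom nor a substituent. C5 bears one hydrogen atom. The atom that receives H7 stands two bonds away from C7, with N6 between them. C7 and N9 share no bond in either structure. What is new in the product is the bond N9-H7, which gives N9 a hydrogen atom. C7 now bears two hydrogen atoms as a methylene end with a formal negative charge, and N6 bears a formal positive charge. The two formal charges stand on bonded atoms, and the product is neutral overall. One level throughout, B3LYP-D3(BJ)/def2-SVP, geometries and harmonic frequencies included; 298.15 K, an ideal gas at 1 atm; in this class one molecule passes through the saddle point; each barrier is taken from the minimum at the reactant end of the path. From electronic to Gibbs free energy a barrier adds three changes: zero-point energy, thermal enthalpy, and entropy times minus the temperature. This step's barrier: 74.1 kcal/mol in electronic energy, 70.4 kcal/mol in free energy; the correction is -3.7 kcal/mol. Counted over 197 of the class's steps, the correction has a median of -3.7 kcal/mol; the middle four fifths reach from -4.4 kcal/mol to -3.0 kcal/mol; the step told here lies inside that range. With 3.7 kcal/mol taken off, the electronic barrier met the barrier in free energy within 0.7 kcal/mol in at least four of five counted steps; the same serves for a further step of the class. For this step the median correction gives 70.4 kcal/mol, the computed barrier 70.4 kcal/mol: a gap of 0.0 kcal/mol, inside the margin.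

How often such an estimate holds was counted on some computed cases of the class; for further cases it may hold less often.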